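`C[C:3]1=[CH:6][CH:5]=[CH:8]C1.FC(F)(F)[CH:2]=[O:4]`

Before any barrier is quoted, what has to happen to the bonds? C8-C2 forms and C3-O4 forms. In `C[C:3]1=[CH:6][CH:5]=[CH:8]C1`, C8-C5 drops to a single bond, C6-C3 drops to a single bond, and C5-C6 rises to a double bond. In `[O:4]=[CH:2]C(F)(F)F`, C2-O4 drops to a single bond. The product is `C[C@@]12C=C[C@@H](C1)[C@H](C(F)(F)F)O2`, and the reacting atoms form a ring of six atoms at an endo transition state.

How high is the saddle point, and in which sense of the word? A convention must be fixed: energies are given in electronic energy at ωB97M-V/def2-TZVP//B3LYP-D3(BJ)/def2-SVP in the gas phase, unless something else is named, and a barrier is counted from the separated molecules. With that settled, the saddle point shows a barrier in electronic energy above the separated molecules at ωB97M-V/def2-TZVP//B3LYP-D3(BJ)/def2-SVP in the gas phase that comes to 6.8 kcal/mol.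

What does the vibrational ground state do to it? Next comes a barrier in electronic energy with zero-point energy above the separated molecules at ωB97M-V/def2-TZVP//B3LYP-D3(BJ)/def2-SVP in the gas phase that comes to 8.9 kcal/mol. The enthalpy of activation is the heat content of the saddle point minus that of the starting molecules, thermal terms included. Here the calculation yields a barrier in enthalpy above the separated molecules at ωB97M-V/def2-TZVP//B3LYP-D3(BJ)/def2-SVP in the gas phase that comes to 8.0 kcal/mol.

What is the step to free energy? The harmonic treatment has a barrier in free energy (harmonic, 1 atm) above the separated molecules at ωB97M-V/def2-TZVP//B3LYP-D3(BJ)/def2-SVP in the gas phase that comes to 22.6 kcal/mol. As a shift, going from electronic energy to free energy (harmonic, 1 atm) at B3LYP-D3(BJ)/def2-SVP in the gas phase raises the barrier, counted from the separated molecules, by 15.8 kcal/mol. How are the low modes handled? Treated after Grimme, they leave a barrier in free energy (low modes after Grimme, 1 atm) above the separated molecules at ωB97M-V/def2-TZVP//B3LYP-D3(BJ)/def2-SVP in the gas phase that comes to 22.9 kcal/mol.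

Does the number depend on the level as well? On that point, keeping the structures of the saddle point and of the minima on both sides as B3LYP-D3(BJ)/def2-SVP gave them, the barrier in electronic energy above the separated molecules in the gas phase is 2.8 kcal/mol at B3LYP-D3(BJ)/def2-SVP, 9.4 kcal/mol at B3LYP/6-31G(d), 2.1 kcal/mol at B3LYP-D3(BJ)/6-31G(d), 7.5 kcal/mol at M06-2X/def2-TZVP and 6.8 kcal/mol at ωB97M-V/def2-TZVP. Taking the levels one at a time, set against B3LYP-D3(BJ)/def2-SVP, B3LYP/6-31G(d)//B3LYP-D3(BJ)/def2-SVP raises the barrier, counted from the separated molecules, by 6.6 kcal/mol, both in electronic energy in the gas phase. Next, set against B3LYP-D3(BJ)/def2-SVP, B3LYP-D3(BJ)/6-31G(d)//B3LYP-D3(BJ)/def2-SVP moves the barrier, counted from the separated molecules, by 0.7 kcal/mol, which counts as about the same, both in electronic energy in the gas phase. Further, set against B3LYP-D3(BJ)/def2-SVP, M06-2X/def2-TZVP//B3LYP-D3(BJ)/def2-SVP raises the barrier, counted from the separated molecules, by 4.8 kcal/mol, both in electronic energy in the gas phase.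

Which standard state is meant? With the other one, the harmonic value is a barrier in free energy (harmonic, 1 M) above the separated molecules at ωB97M-V/def2-TZVP//B3LYP-D3(BJ)/def2-SVP in the gas phase that comes to 20.7 kcal/mol. With the low modes after Grimme, the same saddle point has a barrier in free energy (low modes after Grimme, 1 M) above the separated molecules at ωB97M-V/def2-TZVP//B3LYP-D3(BJ)/def2-SVP in the gas phase that comes to 21.0 kcal/mol.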